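The reaction `CC[CH:4]=[N+:6]=[N-:8].c1coc([C:3]#[CH:5])n1>>CC[C@@H:4]1[N:6]=[N:8][C:3](c2ncco2)=[CH:5]1` comes down to two new bonds: C4-C5 forms between the diazo carbon and the hydrogen-bearing end of the triple bond, N8-C3 forms between the end nitrogen of the diazo group and the other alkyne carbon, and no bond breaks. One molecule is diazopropane, a three-carbon chain ending in the diazo group. Its C4 carries one hydrogen and an ethyl group and is doubly bonded to N6, the middle nitrogen, with a positive formal charge; N6 is doubly bonded to N8, the end nitrogen, with a negative formal charge. The other molecule is a terminal alkyne: C5 carries a hydrogen, and C3 carries an oxazole ring through the ring carbon that stands between its oxygen and its nitrogen. In the same step C4-N6 drops to a single bond and C5-C3 drops from a triple to a double bond. The product has a new ring of five atoms and carries no formal charges, with C4 now a saturated ring carbon bearing a hydrogen and an ethyl group, drawn with a defined configuration.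

48 reactions that we have computed ourselves make up a card (a summary in numbers, counted over reactions of one class) of this reaction's class: each is, as drawn, a 1,3-dipolar cycloaddition of a diazo compound to an alkyne; these reactions all pair a diazo compound with a terminal alkyne; for each the path counted is the one that bonds the substituted carbon of the alkyne to the nitrogen end of the dipole. The card's reactions differ from one another in the group on the diazo carbon and the group on the triple bond; in all else that is drawn they are alike. At ωB97M-V/def2-TZVP//B3LYP-D3(BJ)/def2-SVP in the gas phase, all energies are electronic; a barrier counts from the separated molecules. From 11.1 kcal/mol to 18.4 kcal/mol run the middle eight tenths of the card's barriers; the median of all is 15.1 kcal/mol. As an estimate for a member left out, the median of the others has a mean absolute error of 2.2 kcal/mol; for 44% of the members it lies within two kcal/mol. Estimated from the other members alone, this reaction's barrier is 15.2 kcal/mol. For this reaction the calculation gives a barrier of 10.9 kcal/mol. Among the card's barriers this one lies under the lower end of the span that holds eight of ten. By 4.3 kcal/mol the estimate is too high: a miss larger than the card's mean error, 2.2 kcal/mol. At the saddle point, in eight of ten of the card's reactions C4-C5 measures between 2.15 Å and 2.25 Å; the card's estimate is 2.21 Å, the calculated length 2.16 Å; in eight of ten of the card's reactions N8-C3 measures between 2.30 Å and 2.54 Å; the card's estimate is 2.38 Å, the calculated length 2.54 Å.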